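In `CC[C:8](=O)[O:4]/[C:3](C)=[N:7]/Cc1ccccc1>>CC[C:8](=O)[N:7](Cc1ccccc1)[C:3](C)=[O:4]` the bond N7-C8 has to form and the bond O4-C8 has to break. On the left side, O4 bridges C3 and C8. C8 carries the ethyl group and a carbonyl oxygen, so it is the carbon of a propanoyl group. C3 carries a methyl group and is double-bonded to N7, and N7 bears the benzyl group. On the right side, N7 is bonded to three carbons: C3, C8 and the benzylic carbon. C3-N7 drops to a single bond, and C3-O4 rises to a double bond, which leaves O4 as the carbonyl oxygen of an acetyl group. The propanoyl group thus passes from O4 to N7 in the same step. The step drawn here, read from left to right, is a Mumm rearrangement.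

The saddle point and the minima on both sides were optimised at B3LYP-D3(BJ)/def2-SVP, and every other level named below is a single point on those geometries. How high is the barrier for the passage of C8 from O4 to N7, and how far does that number differ from level to level? Which way does each level shift it? What reaction energy belongs to each level? Energies are given in electronic energy at B3LYP-D3(BJ)/def2-SVP in the gas phase and a barrier is counted from the reactant at its lowest located minimum, unless something else is named.

The five shifts come one functional at a time, and one basis set at a time within each functional. The first functional appears with two basis sets. From B3LYP-D3(BJ)/def2-SVP to M06-2X/6-31G(d)//B3LYP-D3(BJ)/def2-SVP the barrier, counted from the reactant at its lowest located minimum, rises by 4.5 kcal/mol; both barriers are in electronic energy in the gas phase. With the second basis set, from B3LYP-D3(BJ)/def2-SVP to M06-2X/def2-TZVP//B3LYP-D3(BJ)/def2-SVP the barrier, counted from the reactant at its lowest located minimum, rises by 4.4 kcal/mol; both barriers are in electronic energy in the gas phase. The other functional appears with three basis sets. For the first of these, from B3LYP-D3(BJ)/def2-SVP to ωB97X-D/6-311+G(d,p)//B3LYP-D3(BJ)/def2-SVP the barrier, counted from the reactant at its lowest located minimum, moves by 0.6 kcal/mol: the two values count as about the same; both barriers are in electronic energy in the gas phase. For the second, from B3LYP-D3(BJ)/def2-SVP to ωB97X-D/def2-SVP//B3LYP-D3(BJ)/def2-SVP the barrier, counted from the reactant at its lowest located minimum, rises by 1.1 kcal/mol; both barriers are in electronic energy in the gas phase. For the third, from B3LYP-D3(BJ)/def2-SVP to ωB97X-D/def2-TZVP//B3LYP-D3(BJ)/def2-SVP the barrier, counted from the reactant at its lowest located minimum, rises by 1.2 kcal/mol; both barriers are in electronic energy in the gas phase.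

With the shifts stated, the barriers themselves remain, in the same order of levels. In the calculation, keeping the structures of the saddle point and of the minima on both sides as B3LYP-D3(BJ)/def2-SVP gave them, the barrier in electronic energy above the reactant at its lowest located minimum in the gas phase is 17.3 kcal/mol at B3LYP-D3(BJ)/def2-SVP, 21.8 kcal/mol at M06-2X/6-31G(d), 21.7 kcal/mol at M06-2X/def2-TZVP, 17.9 kcal/mol at ωB97X-D/6-311+G(d,p), 18.4 kcal/mol at ωB97X-D/def2-SVP and 18.5 kcal/mol at ωB97X-D/def2-TZVP.

Now the reaction energies, again level by level. The step from `CCC(=O)O/C(C)=N/Cc1ccccc1` to `CCC(=O)N(Cc1ccccc1)C(C)=O` carries a reaction energy of -19.0 kcal/mol in electronic energy between the reactant and the product, each at its lowest located minimum at B3LYP-D3(BJ)/def2-SVP in the gas phase. The first of the single points assigns it a reaction energy of -16.6 kcal/mol in electronic energy between the reactant and the product, each at its lowest located minimum at M06-2X/6-31G(d)//B3LYP-D3(BJ)/def2-SVP in the gas phase. The second puts it at a reaction energy of -15.6 kcal/mol in electronic energy between the reactant and the product, each at its lowest located minimum at M06-2X/def2-TZVP//B3LYP-D3(BJ)/def2-SVP in the gas phase. The third yields a reaction energy of -18.5 kcal/mol in electronic energy between the reactant and the product, each at its lowest located minimum at ωB97X-D/6-311+G(d,p)//B3LYP-D3(BJ)/def2-SVP in the gas phase. Next comes a reaction energy of -19.6 kcal/mol in electronic energy between the reactant and the product, each at its lowest located minimum at ωB97X-D/def2-SVP//B3LYP-D3(BJ)/def2-SVP in the gas phase. The last single point yields a reaction energy of -17.1 kcal/mol in electronic energy between the reactant and the product, each at its lowest located minimum at ωB97X-D/def2-TZVP//B3LYP-D3(BJ)/def2-SVP in the gas phase.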